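The step is drawn as `C[C@@H](O)[C@@H:6]1[O:5][CH2:8]1>>C[C@@H](O)[C-:6]=[O+:5][CH3:8]`. Its reactant is an oxirane, with a three-membered ring of C6, O5 and C8. C6 carries H6 and a side chain: a carbon that bears a hydroxyl group and a methyl group. C8 is a methylene end, bonded to O5 and C6 and carrying two hydrogens. A class here gathers steps in which the same bonds change; in this step a carbon-hydrogen bond forms, a carbon-carbon bond breaks, a carbon-hydrogen bond breaks and a carbon-oxygen single bond becomes a double bond; its fellow members are steps that start from one molecule, from two public data sets, recomputed here. For the class it counts which bonds change and which of them share an atom, nothing else in the molecule; no member has more than 10 non-hydrogen atoms. Four bonds change among the named atoms, and both bonds that break lie at C6. The C6-H6 bond breaks and the C8-H6 bond forms, which places H6 on the methylene carbon. The C6-C8 bond breaks, which opens the three-membered ring. The C6-O5 bond rises to a double bond. The reactant as drawn carries no formal charge. The product is an open chain with two formal charges: O5 is positive and bears C8 as a methyl group, and C6 is negative and bears the side chain and its double bond to O5. At the saddle point, three of the four named atoms form a ring and the other labelled atom lies outside it. Both barriers count from the minimum at the reactant end of the path, at B3LYP-D3(BJ)/def2-SVP in the gas phase, with geometries and harmonic frequencies of that level; in this class one molecule passes through the saddle point. The energy that vibrations keep at absolute zero, the zero-point energy, differs between starting point and saddle point: that difference is added to the electronic barrier. This step's barrier goes from 77.8 kcal/mol in electronic energy to 74.2 kcal/mol with zero-point energy: by -3.6 kcal/mol. Counted over 199 of the class's steps, the correction has a median of -4.3 kcal/mol; the middle four fifths reach from -5.3 kcal/mol to -3.2 kcal/mol; the step told here lies inside that range. With 4.3 kcal/mol taken off, the electronic barrier met the barrier with zero-point energy within 1.1 kcal/mol in at least four of five counted steps; the same serves for a further step of the class. Applied here the rule yields 73.5 kcal/mol, the calculation 74.2 kcal/mol; that leaves 0.7 kcal/mol, which is inside the margin.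

How often such an estimate holds was counted on some computed cases of the class; for further cases it may hold less often.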